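A first thought on seeing `Clc1cccc([C:6]([C:1]2=[C:3]([CH3:8])CCC2)=[O:5])c1>>Clc1cccc(/[C:6](=[C:1]2\CCC[C:3]2=[CH2:8])[OH:5])c1` goes to one atom, H8, on the methyl carbon C8. C8 stands on C3 of the ring, C3 is double-bonded to C1, and C1 carries C6, the carbon of the carbonyl group with O5. In the product the former H8 sits on O5: H8-C8 breaks and H8-O5 forms. C8-C3 rises to a double bond, and C1-C6 rises to a double bond. C3-C1 drops to a single bond, and C6-O5 drops to a single bond. As drawn, from left to right, this step is a [1,5] sigmatropic shift of hydrogen from a methyl group, cis to the carbonyl group, to the oxygen of an enone or enal, giving a dienol.

The forecaster judged the oxygen to be a good acceptor. It reasoned that an enol conjugated with the chloroaryl ring should ease the passage of the hydrogen. The forecaster pictured a rigid ring framework that would make the hydrogen travel a fair distance. The forecaster reasoned that the dienol would still be less stable than the enone, since a carbonyl pi bond would be traded for a carbon-carbon pi bond. An endothermic step should push the transition state toward the product side. The hydrogen should then stand closer to oxygen than to carbon. H8-C8 would be stretched well beyond its normal length, and H8-O5 would be only moderately longer than in the final enol. The forecaster concluded that the transition state would be late. It guessed one figure for the barrier and one length each for H8-C8 and H8-O5.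

Now to the calculation. Here the level is ωB97M-V/def2-TZVP//B3LYP-D3(BJ)/def2-SVP in the gas phase, energies are told in electronic energy and a barrier is measured from the minimum at the reactant end of the path, save where something else is named. For the passage of H8 the calculation gives a 30.5 kcal/mol barrier above the minimum at the reactant end of the path, in electronic energy at ωB97M-V/def2-TZVP//B3LYP-D3(BJ)/def2-SVP in the gas phase. The blind forecast of 40.0 kcal/mol for the barrier in electronic energy above the minimum at the reactant end of the path at ωB97M-V/def2-TZVP//B3LYP-D3(BJ)/def2-SVP in the gas phase lies 9.5 kcal/mol over the calculated value. The step also carries a reaction energy of 11.6 kcal/mol between the minima at the two ends of the path, in electronic energy at ωB97M-V/def2-TZVP//B3LYP-D3(BJ)/def2-SVP in the gas phase.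

Next come the two bonds to H8. On the carbon side the path starts with H8-C8 measuring 1.10 Å at the reactant end of the path and reaches H8-C8 measuring 1.39 Å at the transition state. Concerning the carbon side, the forecast of 1.38 Å for H8-C8 is 0.01 Å shorter than the calculated value and counts as a hit. The oxygen side ends with H8-O5 measuring 0.97 Å at the product end of the path, against H8-O5 measuring 1.25 Å at the transition state. The forecast of 1.22 Å for H8-O5 is 0.03 Å shorter than the calculated value and counts as a hit.

For the electronic description of the step, the charges are IAO charges and the bond orders are of Wiberg's kind, in the IAO basis, at B3LYP-D3(BJ)/def2-SVP. The calculation sets 0.15 e on H8 at the reactant end of the path beside 0.27 e on H8 at the transition state. The methyl carbon has -0.40 e on C8 at the reactant end of the path beside -0.46 e on C8 at the transition state. The carbonyl oxygen has -0.42 e on O5 at the reactant end of the path beside -0.44 e on O5 at the transition state. Around the migrating atom the calculation has a bond order of 0.42 for H8-O5 and a bond order of 0.43 for H8-C8. The frame between C8 and C6 carries a bond order of 1.37 for C8-C3, a bond order of 1.36 for C3-C1 and a bond order of 1.34 for C1-C6. The carbonyl group shows a bond order of 1.38 for C6-O5. Along the path the bonds change in one stage. H8-O5 has covered 51% of the way to its product bond order at the transition state, and H8-C8 has covered 55% of the way to its product bond order. H8-C8 and H8-O5 are about equally far along at the transition state. On average the two forming and breaking bonds stand at 53% of their change in bond order at the transition state. On the position of the saddle along the path, the blind forecast that the transition state would be late does not hold: this is a central transition state.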